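`O=[C:4]1[CH2:1][C:9](C(F)(F)F)=[CH:6][C@@H:8](c2ccccc2)[O:2]1`

Look first at what sits where in this ring. C8 carries a phenyl group and is bonded to the ring oxygen O2. C4 is the carbonyl carbon, bonded to O2 and to the methylene carbon C1. Next to C1 stands C9, which bears the trifluoromethyl group and a double bond to C6. Here is the reaction as drawn: `O=[C:4]1[CH2:1][C:9](C(F)(F)F)=[CH:6][C@@H:8](c2ccccc2)[O:2]1>>O=[C:4]=[O:2].FC(F)(F)[C:9](=[CH2:1])/[CH:6]=[CH:8]/c1ccccc1`. As drawn, from left to right, this step is a retro-hetero-Diels-Alder loss of carbon dioxide from a 3,6-dihydro-2-pyranone to a diene. You can read the changes off the drawing. Two bonds break, C1-C4 and C8-O2, and C4 and O2 leave as carbon dioxide. In the diene that remains, C1-C9 rises to a double bond, C6-C8 rises to a double bond and C9-C6 drops to a single bond, while in the carbon dioxide C4-O2 rises to a double bond.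

What would you guess from these structures alone? The forecaster pictured both bonds breaking through a single transition state with no intermediate. Stretching C8-O2 would build positive character at C8, and the phenyl ring should delocalize it. Stretching C1-C4 would instead put negative character on the methylene carbon C1, and the trifluoromethyl group on C9 should help only weakly. The forecaster concluded that C8-O2 should run ahead, with C1-C4 following behind. Loosening two sigma bonds in one motion should demand activation, and the phenyl group should lower that demand somewhat. The forecaster judged that the reaction should be roughly thermoneutral to modestly exothermic, so the transition state should sit near the middle of the path.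

Now let us walk along the path. What follows is electronic energy at B3LYP-D3(BJ)/def2-SVP in the gas phase wherever nothing else is named, with each barrier counted from the minimum at the reactant end of the path. By bond order is meant the Wiberg bond order in the IAO basis. Keep your eye on C1-C4 and C8-O2: at 4% of the stretch of the path in which the bonds change the electronic energy at B3LYP-D3(BJ)/def2-SVP in the gas phase is 13.1 kcal/mol above the minimum at the reactant end of the path, with C1-C4 at 1.52 Å (bond order 0.94), C8-O2 at 1.60 Å (0.82).

How many stages are there? The blind forecast that the path would run in one stage holds: the path runs in one stage.

Where does the transition state lie? The transition state comes at 57% of the stretch of the path in which the bonds change. The blind forecast that the transition state would be central holds: judged by how far the bond changes have come, the transition state is central.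

How high does it stand? The climb comes out as a barrier of 33.2 kcal/mol in electronic energy above the minimum at the reactant end of the path at B3LYP-D3(BJ)/def2-SVP in the gas phase. The companion figure is a barrier of 41.2 kcal/mol in electronic energy above the minimum at the reactant end of the path at ωB97M-V/def2-TZVP//B3LYP-D3(BJ)/def2-SVP in the gas phase. The blind forecast of 32.0 kcal/mol for the barrier in electronic energy above the minimum at the reactant end of the path at B3LYP-D3(BJ)/def2-SVP in the gas phase was 1.2 kcal/mol too low, which counts as a hit.

Do the two bonds change together or one after the other? The blind forecast that C8-O2 would change before C1-C4 along the path holds: along the path C8-O2 changes before C1-C4. C8-O2 is half changed at 40% of the stretch of the path in which the bonds change, and C1-C4 is half changed at 66% of that stretch.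

Now return to C1-C4 and C8-O2 once more: at 98% of the stretch of the path in which the bonds change the electronic energy at B3LYP-D3(BJ)/def2-SVP in the gas phase is 16.0 kcal/mol above the minimum at the reactant end of the path, with C1-C4 at 2.34 Å (bond order 0.09), C8-O2 at 2.47 Å (0.02). The point at 98% of that stretch is not the path's end: its energy stands 20.4 kcal/mol above the minimum at the product end of the path. The calculation finds a reaction energy of -4.4 kcal/mol in electronic energy between the minima at the two ends of the path at B3LYP-D3(BJ)/def2-SVP in the gas phase.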